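Read from `CC[C:5]#[N+:9][CH2-:8].CN(C)[C:3]#[N:4]>>CC[C:5]1=[N:9][CH2:8][N:4]=[C:3]1N(C)C`, the bonds to be made are C5-C3 and C8-N4, and no connection between two atoms is gone on the product side. The step drawn here, read from left to right, is a 1,3-dipolar cycloaddition of a nitrile ylide to a nitrile. The ylide is `CC[C:5]#[N+:9][CH2-:8]`, an open chain: C8 is a methylene end with a formal negative charge, N9 carries a formal positive charge, and a triple bond joins N9 to C5. C5 bears an ethyl group. The nitrile is dimethylcyanamide, `CN(C)[C:3]#[N:4]`, in which C3 is triply bonded to N4 and bears a dimethylamino group, while N4 is terminal and has no substituent. The product, `CC[C:5]1=[N:9][CH2:8][N:4]=[C:3]1N(C)C`, has no formal charges and contains a five-membered ring of C5, N9, C8, N4 and C3. The new bond C5-C3 joins the carbon bearing the ethyl group to the carbon bearing the dimethylamino group. The new bond C8-N4 joins the methylene carbon to the nitrile nitrogen. Both are drawn as single bonds. On the product side, N9 is doubly bonded to C5, and C3-N4 drops to a double bond. C8, with its two hydrogens, stands between the two ring nitrogens. All energies are electronic energies in the gas phase; by reaction energy is meant the difference between the separate, relaxed molecules of the two sides; the two levels differ in how the energy is computed, not in the structures: the geometries are those of B3LYP-D3(BJ)/def2-SVP. The reaction energy of this step is -68.7 kcal/mol at B3LYP-D3(BJ)/def2-SVP, -62.7 kcal/mol at B3LYP-D3(BJ)/def2-TZVP, a shift of +6.0 kcal/mol. For this class (39 counted steps), shifts run from +5.2 kcal/mol to +6.6 kcal/mol in eight cases of ten, with a median of +6.0 kcal/mol; this step is among those counted and lies inside that span. As to a further step of the class, add 6.0 kcal/mol to the value at B3LYP-D3(BJ)/def2-SVP, and the result estimates that step's reaction energy at B3LYP-D3(BJ)/def2-TZVP, allowing 0.8 kcal/mol, as far as that span reaches from the median; what the margin covers is the shift's spread among the counted steps, not the error of either level. Worked on this step, -68.7 kcal/mol plus 6.0 kcal/mol makes -62.7 kcal/mol: the value at B3LYP-D3(BJ)/def2-TZVP, to the tenth. With the geometries unchanged, a better level, ωB97M-V/def2-TZVP, gives this step a reaction energy of -72.5 kcal/mol.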